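`C[CH:9]=[N+:4]=[N-:6].C[C:1](C1CC1)=[S:7]`

The bonds you have to make are C9-S7 and N6-C1, and you can read them straight off the drawn step: `C[CH:9]=[N+:4]=[N-:6].C[C:1](C1CC1)=[S:7]>>C[C@H:9]1[N:4]=[N:6][C@@:1](C)(C2CC2)[S:7]1`. As drawn, from left to right, this step is a 1,3-dipolar cycloaddition of a diazo compound to a thiocarbonyl group. Partner A is `C[CH:9]=[N+:4]=[N-:6]`, which bears N4, N6 and C9, and partner B is `C[C:1](=[S:7])C1CC1`, which bears C1 and S7.

What else changes in the drawing? C9-N4 drops to a single bond, and S7-C1 drops to a single bond as well. N4-N6 is drawn double on both sides. Now look at what sits on the reacting atoms. C1 carries a methyl group and a cyclopropyl ring, and C9 carries a methyl group and a hydrogen. The product is a five-membered ring holding one sulfur and two nitrogens. In that ring, S7 links C1 and C9, and the pair N4 and N6 bridges the same two carbons from the other side.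

So you have some open questions. Does one new bond come first, or do both grow at once? Which partner hands over electrons? Where between reactants and product does the saddle point lie, and how high is it?

Go to the transition state. Bond orders are Wiberg bond orders in the IAO basis and charges are IAO charges, at B3LYP-D3(BJ)/def2-SVP. The optimised structure has lengths of 2.50 Å for C9-S7 and 2.22 Å for N6-C1 at the transition state. Compare the product: C9-S7 at 1.85 Å at the product end of the path and N6-C1 at 1.48 Å. How far has each new bond come? C9-S7 stands at 31% of its change in bond order at the transition state, and N6-C1 stands at 30% of its change in bond order. Along the path C9-S7 and N6-C1 change together, with a synchronicity of 0.98 at the transition state. What about the bonds already there? The calculation has a C9-N4 bond order of 1.34 at the transition state, an S7-C1 bond order of 1.50 and an N4-N6 bond order of 2.25. And the place on the path? The saddle point is early, and the path has a single stage.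

Which way do the electrons go? The gap from the HOMO of partner A to the LUMO of partner B at B3LYP-D3(BJ)/def2-SVP, 3.9 eV, is smaller than the gap from the HOMO of partner B to the LUMO of partner A at B3LYP-D3(BJ)/def2-SVP, 4.6 eV. And the charge itself? Partner A has given up 0.17 e of charge at the transition state, and partner B has taken up 0.17 e of charge at the transition state.

Now you can ask how high the climb is. Unless something else is named, an energy here is an electronic energy at ωB97M-V/def2-TZVP on geometries from B3LYP-D3(BJ)/def2-SVP in the gas phase, and a barrier is counted from the separated molecules. The calculation arrives at a 3.8 kcal/mol barrier in electronic energy above the separated molecules at ωB97M-V/def2-TZVP//B3LYP-D3(BJ)/def2-SVP in the gas phase. Where does the step end? The computed balance is a reaction energy in electronic energy between the separate, relaxed molecules of the two sides at ωB97M-V/def2-TZVP//B3LYP-D3(BJ)/def2-SVP in the gas phase that comes to -35.7 kcal/mol.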